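Where on its path does the saddle point of this step lie: `C[n:4]1[n:9][n:5][c:8](-c2ccc(-c3ccc(Br)cc3)o2)[n:1]1>>C[N-:4][N+:1]#[C:8]c1ccc(-c2ccc(Br)cc2)o1.[N:9]#[N:5]`?

Let us start with what the drawing shows, atom by atom. The molecule on the left, `C[n:4]1[n:9][n:5][c:8](-c2ccc(-c3ccc(Br)cc3)o2)[n:1]1`, is built on a five-membered ring of four nitrogens and one carbon. Going round it, the ring runs N4, N9, N5, C8, N1 and back to N4. N4 bears the methyl group. C8 bears a furan ring, joined through the furan carbon next to its oxygen. The furan carbon on the other side of that oxygen bears a benzene ring, and bromine stands on that benzene ring at the position opposite the furan. N9, N5 and N1 bear nothing beyond their ring neighbours. The two substituted ring atoms are therefore N4 and C8, parted on one side by N1 alone and on the other by N9 and N5.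

The step drawn here, read from left to right, is a loss of dinitrogen from a 2,5-disubstituted tetrazole to a nitrile imine.

Now follow the atoms through the drawing. Two of the ring bonds break: C8-N5 and N4-N9. Those two cuts divide the ring into two parts. N9 and N5 stay bonded to each other and leave as `[N:9]#[N:5]`, where N9-N5 is a triple bond. The other part keeps the chain of N4, N1 and C8, with the methyl group still on N4 and the furan ring still on C8; this is `C[N-:4][N+:1]#[C:8]c1ccc(-c2ccc(Br)cc2)o1`. In it, C8-N1 is drawn as a triple bond, N1 carries a formal positive charge and N4 a formal negative one. Read along this product, the atoms run from the methyl group through N4, N1 and C8 to the furan ring, then to the benzene ring and the bromine. N1 stood next to both substituted atoms in the tetrazole, and in the product it stands between them. Every pair of atoms bonded in the products was already bonded in the tetrazole, so the drawing holds two breaking bonds and no new bond between atoms that were apart. The furan ring, the benzene ring and the bromine stay as they are drawn.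

What remains is a question about the two breaking bonds: how much of their change has happened at the saddle point? The calculation followed the path from that point down to both ends, with the tetrazole at one end and the two products at the other.

Counted from the minimum at the reactant end of the path, the energies are electronic, at B3LYP-D3(BJ)/def2-SVP in the gas phase; how far a bond has come is measured by the share made of its change in Wiberg bond order from end to end of the path. The step has a barrier of 43.6 kcal/mol and a reaction energy of +21.7 kcal/mol. The saddle point has C8-N5 at 1.81 Å (bond order 0.53) and N4-N9 at 2.11 Å (bond order 0.36). At the saddle point the two breaking bonds have come 66% of their way on the mean; its class, 256 steps computed alike, has a median of 68%, with eight of ten from 67% to 70%: this step lies at the lower edge of that span, within a point of its end. Up to a reaction energy of +19.1 kcal/mol, their median, these steps make up the less uphill half, with saddle points at a median of 68%; the other half at 68%: within a point of each other: in this class the two halves do not part; this step is of the more uphill half. Three classes computed alike, in the order of their median reaction energies, each with that median and with the median of how far the bonds have come at its saddle points: a 1,3-dipolar cycloaddition of a nitrone to an alkyne, 229 steps: -43.2 kcal/mol, 31%; a 1,3-dipolar cycloaddition of a nitrone to an imine, 62 steps: -12.4 kcal/mol, 44%; this step's class, 256 steps: +19.1 kcal/mol, 68%. Eight of ten or more of the steps of this step's class keep within 2 points of its median; allow for as much on a next step of the class.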